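`COc1cccc(/[CH:6]=[CH:5]/[CH2:1][B:2](Cl)Cl)c1>>COc1cccc([C@@H:6]([CH:5]=[CH2:1])[B:2](Cl)Cl)c1`

`C[Si](C)(C)/[CH:6]=[CH:5]/[CH2:1][B:2](Cl)Cl>>C[Si](C)(C)[C@H:6]([CH:5]=[CH2:1])[B:2](Cl)Cl`

The two reactions drawn here belong to one class: read from left to right, each is a 1,3-borotropic shift of an allylboron compound.

What stays the same in the 3-methoxyphenyl member and the trimethylsilyl member is the allylic frame and the boron atom on it. Each reactant has a three-carbon chain, C1, C5 and C6, in which the methylene carbon C1 is bonded to B2 and a double bond joins C5 and C6. B2 carries two chlorine atoms, and both remain on it in the product. In each reaction B2-C6 forms and B2-C1 breaks, so boron passes from one end of the chain to the other. C5-C6 drops to a single bond, and C1-C5 rises to a double bond. One group is changed, and it stands directly on C6, an atom that gains a bond. In the 3-methoxyphenyl member, C6 is joined to a benzene ring that has a methoxy group meta to that link; in the trimethylsilyl member, C6 is joined to a silicon atom bearing three methyl groups. Each product has a terminal vinyl group, made up of C5 and C1, on C6. C6 also holds the boron atom, a hydrogen and the changed group, and it is drawn as a stereocentre with one configuration.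

The geometries come from B3LYP-D3(BJ)/def2-SVP for both kinds of energy, the harmonic frequencies from the same level; at 1.0 kcal/mol or less a gap counts as too close to call; every barrier below is computed at B3LYP-D3(BJ)/def2-SVP in the gas phase; the two barriers have one kind of zero: the reactant at its lowest located minimum; zero-point-corrected means that the zero-point energy of the harmonic vibrations is added to the electronic energy.

In electronic energy the barrier is 25.6 kcal/mol for the 3-methoxyphenyl member and 21.2 kcal/mol for the trimethylsilyl member: the trimethylsilyl member has the lower one, by 4.4 kcal/mol.

The barriers in the zero-point-corrected energy are 25.2 kcal/mol for the 3-methoxyphenyl member and 21.0 kcal/mol for the trimethylsilyl member; the gap is 4.2 kcal/mol, and the lower barrier is the trimethylsilyl member's.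

The 3-methoxyphenyl member's barrier moves by -0.4 kcal/mol from electronic energy to the zero-point-corrected energy, the trimethylsilyl member's by -0.2 kcal/mol; the gap between the two, counted as the trimethylsilyl member's barrier less the 3-methoxyphenyl member's, changes from -4.4 kcal/mol to -4.2 kcal/mol, by 0.2 kcal/mol.

Across 90 counted pairs of 91 reactions in this class, the median size of a barrier's move is 0.7 kcal/mol, that of a gap's move 0.2 kcal/mol; 0.4 kcal/mol or less holds for eight of ten gaps; 56 of the pairs have a gap that is called in electronic energy: in the zero-point-corrected energy the order is kept in 54 of these, turned round in none and too close to call in 2; this pair is one of those counted.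

For a further pair of this class, take the gap in electronic energy as the estimate of the gap in the zero-point-corrected energy, usually to within 0.4 kcal/mol; against a gap's 0.2 kcal/mol, a barrier's own median move is 0.7 kcal/mol: twice as much or more; these numbers are on the change of the kind of energy alone, not on how true the harmonic treatment is.

This pair's own move of the gap, 0.2 kcal/mol, lies within the 0.4 kcal/mol of eight in ten; the trimethylsilyl member has the lower barrier in electronic energy and in the zero-point-corrected energy alike: the order holds.

How often such an estimate holds was counted on some computed cases of the class; for further cases it may hold less often.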